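The question asks how high the barrier of the step `[H]/N=[CH:8]/[CH2:9][N:3](N)[NH2:2]>>N[N:3]=[CH2:9].[H]/N=[CH:8]/[NH2:2]` stands and what its transition state looks like.

The forecaster could see the structures, the bonds that change, the level and the medium; it could see no number of the calculation. In the reactant C8 carries the imine nitrogen and is joined to the methylene carbon C9. C9 is joined to N3, and N3 bears N2 and a second amino group. The products are `[CH2:9]=[N:3]N`, holding C9 and N3, and `[H]/N=[CH:8]/[NH2:2]`, holding C8 and N2. As drawn, N2-C8 forms, C9-C8 and N3-N2 break, and C9-N3 rises to a double bond. The reacting atoms form a ring of four atoms at the transition state.

The forecaster reasoned that an exchange of single bonds through so small a ring would normally be costly. It expected the lone pair of N2 to attack the electrophilic carbon C8 and the imine nitrogen to accept electron density. The lone pair of N3 should push into the forming double bond to C9 and should help to expel the carbon-carbon electrons toward C8. The forecaster concluded that these aids would bring the barrier under that of a forbidden four-center shift. The forecaster reasoned that both breaking bonds would be weak and the forming nitrogen-carbon bond strong, though it was probably mistaken about C9-C8, which is an ordinary carbon-carbon single bond. It inferred a transition state roughly midway, resembling neither the reactant nor the products. The carbon-carbon bond should be clearly stretched at that point and the new nitrogen-carbon bond should still be long.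

Now the energy. The level is ωB97M-V/def2-TZVP//B3LYP-D3(BJ)/def2-SVP in the gas phase and the energies are given in electronic energy, unless something else is named; a barrier is counted from the minimum at the reactant end of the path. The calculation gives a 63.8 kcal/mol barrier in electronic energy above the minimum at the reactant end of the path at ωB97M-V/def2-TZVP//B3LYP-D3(BJ)/def2-SVP in the gas phase. The blind forecast of 38.0 kcal/mol for the barrier in electronic energy above the minimum at the reactant end of the path at ωB97M-V/def2-TZVP//B3LYP-D3(BJ)/def2-SVP in the gas phase was 25.8 kcal/mol too low. Over the whole step there is a reaction energy in electronic energy between the minima at the two ends of the path at ωB97M-V/def2-TZVP//B3LYP-D3(BJ)/def2-SVP in the gas phase that comes to -22.8 kcal/mol.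

For the forming bond the optimised structures have N2-C8 at 1.36 Å at the product end of the path and N2-C8 at 1.62 Å at the transition state. The forecast of 1.95 Å for N2-C8 was 0.33 Å too long. The carbon-carbon bond appears as C9-C8 at 1.50 Å at the reactant end of the path and then as C9-C8 at 1.57 Å at the transition state. The forecast of 2.05 Å for C9-C8 was 0.48 Å too long. The nitrogen-nitrogen bond shows N3-N2 at 1.41 Å at the reactant end of the path and then N3-N2 at 1.96 Å at the transition state.

How far has each bond come at the saddle point? By bond order is meant the Wiberg bond order in the IAO basis, by charge the IAO charge, at B3LYP-D3(BJ)/def2-SVP. The computed structure has N2-C8 with a bond order of 0.72 at the transition state, C9-C8 with a bond order of 0.90 and N3-N2 with a bond order of 0.52. The link between C9 and N3 stands as C9-N3 with a bond order of 1.01. N2-C8 has made 57% of its change in bond order, and N3-N2 has made 49% of its change in bond order. For the carbon-carbon bond, C9-C8 has made 10% of its change in bond order. As for the sequence, along the path N2-C8 and N3-N2 change together, and along the path C9-C8 lags behind N2-C8. The path has a single stage. On average the three forming and breaking bonds stand at 39% of their change in bond order at the transition state. The blind forecast that the transition state would be central does not hold: this is an early transition state.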